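In the reaction `c1ccc([C:4](/[CH:9]=[CH:3]\[CH:2]=[CH2:1])=[CH2:8])cc1>>c1ccc([C:4]2=[CH:9][CH:3]=[CH:2][CH2:1][CH2:8]2)cc1`, a phenyl group sits on C4, directly next to the methylene end C8, and the other end of the chain, C1, is an unsubstituted methylene group. As drawn, from left to right, this step is a 6 pi electrocyclic ring closure. The reactant `[CH2:1]=[CH:2]/[CH:3]=[CH:9]\[C:4](=[CH2:8])c1ccccc1` is an open chain of six carbon atoms, running C8, C4, C9, C3, C2, C1, in which three double bonds, C4-C8, C3-C9 and C1-C2, alternate with two single bonds, C9-C4 and C2-C3. C1 and C8 each carry two hydrogens, while C2, C3 and C9 each carry one. C4 carries no hydrogen: its three neighbours are C8, C9 and a carbon of the phenyl ring. The central double bond C3-C9 is drawn cis, with C4 on C9 and C2 on C3 standing on the same side of it. The ring closes between the two ends of the chain, where the new bond C1-C8 forms. C1-C2 drops to a single bond, C3-C9 drops to a single bond and C4-C8 drops to a single bond. C2-C3 rises to a double bond, and C9-C4 rises to a double bond. No bond breaks, and no bond of the phenyl ring changes. The product `[CH:3]1=[CH:2][CH2:1][CH2:8][C:4](c2ccccc2)=[CH:9]1` is a six-membered carbocycle whose new bond C1-C8 joins two methylene groups, with the phenyl group on C4, now a ring atom. Gas phase, electronic energies, barriers from the reactant at its lowest located minimum; the geometries come from B3LYP-D3(BJ)/def2-SVP. The barrier of this step: 24.6 kcal/mol at B3LYP/def2-SVP; 24.1 kcal/mol at B3LYP-D3(BJ)/def2-SVP; the move, -0.5 kcal/mol. That move has a median of -1.5 kcal/mol in its class (171 steps computed alike) and runs from -3.3 kcal/mol to -1.0 kcal/mol in eight of ten: this step lies over the upper end of that span. For a next step of this class computed alike: add the class's median to the barrier at B3LYP/def2-SVP and allow for 1.8 kcal/mol: so near the sum came to the barrier at B3LYP-D3(BJ)/def2-SVP in eight of ten or more of these steps. For this step too the sum came within the allowance: 23.1 kcal/mol, 1.0 kcal/mol from its barrier at B3LYP-D3(BJ)/def2-SVP.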